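Problem. Take `[H]/[N:4]=[CH:1]\OC.C[CH2:7][OH:3]>>CO[CH:1]([NH:4][CH2:7]C)[OH:3]`: the imidate `[H]/N=C\OC` and ethanol `CCO` give the single product `CCNC(O)OC`. How high is the barrier, and how long are the three forming and breaking bonds at the transition state? Energies are given in electronic energy at B3LYP-D3/TZVP in the gas phase, unless something else is named, and a barrier is counted from the separate reactants, each as the data set optimised it on its own. The RGD1 data set gives the energies, at B3LYP-D3/TZVP; ours, on the set's geometries, are the bond orders and charges, at B3LYP-D3(BJ)/def2-SVP; the set assigned the saddle point to this reaction with a trained classifier, and it reports no path followed from it at a DFT level.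

Solution. Read the structures side by side. In the reactants, C1 is double-bonded to N4 and carries a methoxy group and a hydrogen; N4 carries one hydrogen. In ethanol, C7 is the methylene carbon, bonded to a methyl group and to the hydroxyl oxygen O3. In the product, O3 sits on C1 and keeps its hydrogen, while the ethyl group hangs on N4 through C7. So this is not the usual addition of the hydroxyl hydrogen and the alkoxy oxygen across the double bond. The carbon-oxygen bond of the alcohol adds across it.

Bond list: C7-N4 forms, O3-C1 forms, C7-O3 breaks, and C1-N4 drops to a single bond. The reacting atoms C1, N4, C7 and O3 form a ring of four atoms at the saddle point.

What does that ring look like? The calculation gives C7-N4 at 2.32 Å and O3-C1 at 1.73 Å and C7-O3 at 2.11 Å at the transition state.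

How far has each bond changed at the saddle point? A note on definitions: the charges are IAO charges and the bond orders are of Wiberg's kind, in the IAO basis, at B3LYP-D3(BJ)/def2-SVP on the data set's geometries. On the carbon-nitrogen contact, C7-N4 has made 38% of its change in bond order at the transition state. For the two bonds at oxygen, O3-C1 has made 58% of its change in bond order, and C7-O3 has made 61% of its change in bond order. Comparing each of these with the ethyl-to-nitrogen bond: at the transition state, O3-C1 is further along than C7-N4, and at the transition state, C7-O3 is further along than C7-N4. What is left of the double bond? The calculation gives a C1-N4 bond order of 1.36 at the transition state.

Where does the saddle point stand between the two sides? Overall, on average the three forming and breaking bonds stand at 52% of their change in bond order, and the transition state is central. How evenly do the bonds change? The calculation gives a synchronicity of 0.87 at the transition state.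

Where does the charge sit in the ring? The two heteroatoms carry -0.59 e on O3 at the transition state and -0.59 e on N4. The two carbons carry 0.33 e on C1 and -0.03 e on C7.

How high is the climb? The calculation gives a barrier in electronic energy at B3LYP-D3/TZVP in the gas phase (above the separate reactants, each as the data set optimised it on its own) that comes to 75.5 kcal/mol.

What is the energy balance of the two sides? The calculation gives a reaction energy in electronic energy at B3LYP-D3/TZVP in the gas phase (between the molecules of the two sides, each as the data set optimised it on its own) that comes to -14.7 kcal/mol.

And the way back? For the back reaction the calculation gives a reverse barrier of 90.2 kcal/mol in electronic energy at B3LYP-D3/TZVP in the gas phase (above the product as the data set optimised it on its own).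

The answer: a barrier of 75.5 kcal/mol in electronic energy at B3LYP-D3/TZVP in the gas phase (above the separate reactants, each as the data set optimised it on its own); C7-N4 at 2.32 Å and O3-C1 at 1.73 Å and C7-O3 at 2.11 Å at the transition state.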